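Both sides of this step hold the same atoms joined by the same bonds, and only the orientation of one ring about one bond differs. The molecule is `O=C(NC[C@@H]1[C@@H]2[C@H]1[CH2:3][N:1]([C:7](=[O:4])[N:5]1Cc3cc(Cl)cc(Cl)c3C[CH2:6]1)[CH2:2]2)c1ccc2[nH]c(=O)oc2c1`. The moving part is C7-N1, which joins the carbonyl carbon C7 to N1, the nitrogen of a five-membered ring fused to a cyclopropane. The motion is a rotation around the bond from carbon to nitrogen of a urea. The other nitrogen on C7, N5, lies in a six-membered ring fused to a benzene ring bearing two chlorine atoms, while C2 and C3 are the two ring methylene carbons on N1. Structures and energies stem from OrbMol v2, which is a neural network potential.

The forecaster read the urea as fully substituted, with two carbon groups on each nitrogen. The forecaster reasoned that the two nitrogens competed for one carbonyl, each donating less than in a simple amide, and that crowding between the ring carbons on N1 and N5 twisted the starting structure and lifted its energy, which pulled the barrier down. During the turn, the forecaster judged, N1 lost its overlap with the carbonyl and became pyramidal while N5 donated harder, its own bond to C7 shortening and softening the cost. Relief of crowding at the top was counted as further help. Against this, a nitrogen in a five-membered ring was taken as a good donor that stayed fairly flat, which placed the barrier somewhat above that of an open dialkyl urea yet well below that of an amide. The two minima differed only in which ring methylene faced O4, and the distant bicyclic group was almost symmetric about N1, which led the forecaster to treat them as almost equal in energy. C7-N1 was pictured stretching toward a single-bond value at the top.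

The answer begins with the geometry of the path. Before the turn C2 stands on the side of O4, and after the turn C3 does. Before the turn the torsion O4-C7-N1-C2 is about 0°, at the transition state 65°, after the turn about 140°. Before the turn the dihedral angle O4-C7-N1-C3 is about -145°, at the transition state -62°, after the turn about 0°. At the saddle point both groups on N1 lean toward O4, one on each face of the carbonyl plane. The next coordinate is the moving bond itself. C7-N1 is 1.38 Å before the turn, 1.43 Å at the saddle point and 1.38 Å after the turn. The forecast of 1.44 Å for the axis at the transition state lay 0.01 Å too long. The remaining coordinates cover the two nitrogens and the carbonyl group. The sum of the three bond angles at N1 goes from 351° before the turn to about 340° at the transition state and to 350° after the turn. C7-O4 keeps the value 1.22 Å from start to end. The departure from flat about C7-N5 goes from about 45° through about 0° at the saddle point to about 45°. A turn about C7-N5 comes with the motion. The potential was trained to match ωB97M-V/def2-TZVPD. How much energy does the turn demand? Gas-phase electronic energy is meant, measured from the first minimum. The computation gives a barrier of 8.6 kcal/mol. A single initial conformer lies behind the barrier. For the barrier the guess stood at 10.0 kcal/mol, 1.4 kcal/mol too high. How do the two minima compare? The end minus the start is 0.7 kcal/mol, too little to call one the lower. Only one of the two ways over the top was calculated.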